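Acetonitrile oxide, `C[C:2]#[N+:9][O-:8]`, carries a methyl group on C2. That carbon is joined by a triple bond to N9, which bears a formal positive charge, and O8, singly bonded to N9, bears the formal negative charge. Its partner is bromobenzoquinone, `O=C1C=C(Br)C(=O)[CH:3]=[CH:1]1`, a six-membered ring with two carbonyl groups, separated on each side by two ring carbons, and two carbon-carbon double bonds. The double bond that reacts is C3-C1, the one without bromine. C3 and C1 each bear one hydrogen, and each is bonded to a carbonyl carbon of the ring. The bromine stands on neither of them: it sits on the other double bond, at the ring carbon next to the carbonyl group that adjoins C3. The carbonyl group that adjoins C1 has, on its other side, the ring carbon of that double bond that bears hydrogen.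

In the reaction the C2-C3 bond forms and the O8-C1 bond forms, which joins the two molecules at both ends of the reacting double bond. C3-C1 drops to a single bond, and C2-N9 drops to a double bond. The formal charges on N9 and O8 are gone in the product, `C[C:2]1=[N:9][O:8][C@H:1]2C(=O)C=C(Br)C(=O)[C@@H:3]12`. This is an isoxazoline fused to the six-membered ring: the five-membered ring runs through C2, N9, O8, C1 and C3, and it shares C1 and C3 with the carbocycle. The methyl group remains on C2, now the carbon of the carbon-nitrogen double bond. C1 carries O8 and its hydrogen, and C3 carries C2 and its hydrogen. Both carbonyl groups remain in the six-membered ring, and the bromine remains on the same ring carbon of the untouched double bond.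

54 reactions that we have computed ourselves make up a card of this reaction's class: each, as drawn, a 1,3-dipolar cycloaddition of a nitrile oxide to an alkene, each with a path that joins its two ends; all of them pair a nitrile oxide with a doubly activated cyclic alkene; the same holds of this reaction, which is not one of them. A barrier counts from the separated molecules; all energies are electronic, at ωB97M-V/def2-TZVP//B3LYP-D3(BJ)/def2-SVP in the gas phase. On the card the middle eight tenths of the barriers run from 5.1 kcal/mol to 12.6 kcal/mol, around a median of 7.4 kcal/mol: that median is the estimate for this reaction. Tried on its own members, each left out in turn, the median of the others misses the calculated barrier by 2.3 kcal/mol on the mean; 56% of these estimates lie within two kcal/mol. Calculated, this reaction's barrier is 7.6 kcal/mol. This barrier lies inside the span in which eight of ten of the card's barriers lie. The estimate is 0.2 kcal/mol too low; this miss is smaller than the card's mean error, 2.3 kcal/mol. At the saddle point, for C2-C3 the card's middle eight tenths run from 2.11 Å to 2.24 Å; the median of all, 2.16 Å, is the estimate; the calculated length, 2.15 Å, lies 0.01 Å from it; for O8-C1 the card's middle eight tenths run from 2.20 Å to 2.38 Å; the median of all, 2.29 Å, is the estimate; the calculated length, 2.21 Å, lies 0.08 Å from it. Of the two forming bonds, estimate and calculation have the same one as the longer: O8-C1. By how far its bonds have changed, this is an early transition state.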